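Bonds to make in `Cl[c:4]1o[cH:9][cH:2][cH:1]1.O=C1C=CC(=O)[CH:5]=[C:7]1F>>O=C1C=CC(=O)[C@H:5]2[C@@:4]3(Cl)O[C@H:9]([CH:2]=[CH:1]3)[C@@:7]12F`: C4-C5 and C9-C7; bonds to break outright: none. The step drawn here, read from left to right, is a Diels-Alder reaction.

The left molecule is a furan. Its five-membered ring runs C4, the ring oxygen, C9, C2, C1 and back to C4. As drawn, it has double bonds C4-C1 and C2-C9, joined through the single bond C1-C2. C4 carries chlorine and the ring oxygen; C9 carries hydrogen and the same oxygen.

The other molecule is a benzoquinone: a six-membered ring with two carbonyl groups and two carbon-carbon double bonds. The double bond that reacts is C5-C7. C7 carries fluorine, C5 carries hydrogen, and each is attached to one of the two carbonyl carbons. The second ring double bond has no label and stays as drawn.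

The pairing is set by the labels: the chlorine-bearing carbon C4 bonds to the hydrogen-bearing C5, and the hydrogen-bearing C9 bonds to the fluorine-bearing C7. C4-C1 drops to a single bond, C2-C9 drops to a single bond, and C5-C7 drops to a single bond. C1-C2 rises to a double bond. At the saddle point, C4, C5, C7, C9, C2 and C1 form a ring of six atoms, and the shape is exo.

In the product, the new bonds C4-C5 and C9-C7 close a six-membered carbocycle. The furan oxygen now bridges C4 and C9, and the carbocycle shares C5 and C7 with the quinone-derived ring. C4 bears chlorine and C7 bears fluorine, while C5 and C9 each bear a hydrogen.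

Counted from the separated molecules: electronic energies, gas phase, geometries from B3LYP-D3(BJ)/def2-SVP throughout. At B3LYP-D3(BJ)/def2-SVP this step's barrier is 14.3 kcal/mol, at ωB97M-V/def2-TZVP 17.6 kcal/mol: a move by +3.3 kcal/mol. Of its class 3,831 steps are computed alike: for them that move has a median of +6.7 kcal/mol, and eight of ten lie between +4.2 kcal/mol and +8.0 kcal/mol: this step lies under the lower end of that span. Add the class's median to a barrier at B3LYP-D3(BJ)/def2-SVP: in eight of ten or more of these steps the sum lay within 2.5 kcal/mol of the barrier at ωB97M-V/def2-TZVP; on a next step of the class allow for as much. This step's own sum, 21.0 kcal/mol, misses its barrier at ωB97M-V/def2-TZVP by 3.4 kcal/mol: more than the allowance.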